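Notes to self, reactant end first. The molecule is `CC(C)C[n:6]1[n:3][n:1][c:5](C(F)(F)F)[n:2]1`: a five-membered ring of four nitrogens and one carbon. Walking round it, N6 is bonded to N3 and to N2, N3 to N1, N1 to C5, and C5 back to N2. Two substituents hang on the ring. N6 carries the isobutyl group through its methylene carbon, and C5 carries the trifluoromethyl group. N1, N2 and N3 carry nothing beyond their ring neighbours.

The whole step as drawn is `CC(C)C[n:6]1[n:3][n:1][c:5](C(F)(F)F)[n:2]1>>CC(C)C[N-:6][N+:2]#[C:5]C(F)(F)F.[N:3]#[N:1]`. As drawn, from left to right, this step is a loss of dinitrogen from a 2,5-disubstituted tetrazole to a nitrile imine.

Now read the two sides against each other. On the right stand two molecules, `CC(C)C[N-:6][N+:2]#[C:5]C(F)(F)F` and `[N:3]#[N:1]`, and the ring is gone. N3 and N1 leave as dinitrogen, joined by a triple bond. The other fragment is an open chain of N6, N2 and C5, with the isobutyl group on N6 and the trifluoromethyl group on C5. In that fragment N6 has a formal minus charge, N2 a formal plus charge, and C5 and N2 are drawn with a triple bond. No new pair of atoms gets bonded anywhere. Two bonds break, C5-N1 and N6-N3. Each of them links the departing pair of nitrogens to the rest of the ring.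

Open questions for the path. Where along it does the transition state lie? Do C5-N1 and N6-N3 break together, or one after the other? How high is the barrier? And where does the product end stand relative to the reactant end?

Conventions for all that comes next: energies are given in electronic energy at B3LYP-D3(BJ)/def2-SVP in the gas phase, unless something else is named, and a barrier is counted from the minimum at the reactant end of the path. Also, bond orders are Wiberg bond orders in the IAO basis.

Onto the path. The thing to look at in the ring is the pair of breaking bonds, each with its length and its bond order. Along the path, 25% into the stretch of the path in which the bonds change, the electronic energy at B3LYP-D3(BJ)/def2-SVP in the gas phase stands at 29.5 kcal/mol above the minimum at the reactant end of the path; C5-N1 is 1.38 Å long (bond order 1.19), N6-N3 is 1.85 Å long (0.72).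

Now the pace of the two breaking bonds: do they go in step? Along the path C5-N1 lags behind N6-N3. In numbers, N6-N3 reaches half of its change at 29% of the stretch of the path in which the bonds change, and C5-N1 reaches half of its change at 58% of that stretch.

Next, the top of the path. Where does the saddle point sit within the stretch I am following? The transition state comes at 64% of that stretch. Judged by how far the bond changes have come, the transition state is late. And is there any intermediate stop on the way? The path has a single stage.

How high is that saddle point? The calculation finds a barrier in electronic energy above the minimum at the reactant end of the path at B3LYP-D3(BJ)/def2-SVP in the gas phase that comes to 45.5 kcal/mol. Right beside it goes a barrier in electronic energy above the minimum at the reactant end of the path at ωB97M-V/def2-TZVP//B3LYP-D3(BJ)/def2-SVP in the gas phase that comes to 53.3 kcal/mol.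

Now the far side of the saddle point. The pair to look at stays the same: how long each breaking bond has become, and what bond order each one keeps. Next on the path, 74% into the stretch of the path in which the bonds change, the electronic energy at B3LYP-D3(BJ)/def2-SVP in the gas phase stands at 43.4 kcal/mol above the minimum at the reactant end of the path; C5-N1 is 1.98 Å long (bond order 0.30), N6-N3 is 2.34 Å long (0.18). The point at 74% of that stretch is not the path's end: its energy stands 18.4 kcal/mol above the minimum at the product end of the path. The step as a whole has a reaction energy in electronic energy between the minima at the two ends of the path at B3LYP-D3(BJ)/def2-SVP in the gas phase that comes to 25.0 kcal/mol.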